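Groups on the reacting atoms, in the step as drawn, `[CH:5](/c1ccc(c(O)c1O)O)=[CH:2]\C(c1occc1)=O.C1[CH:8]=[CH:7][CH:9]=[CH:4]1.FC(c1cc(cc(NC(NC2CCCCC2)=S)c1)C(F)(F)F)(F)F>>C1[C@H:4]2[C@@H:2]([C@@H:5](c3ccc(O)c(c3O)O)[C@@H:8]1[CH:7]=[CH:9]2)C(c1ccco1)=O.C1C(NC(=S)Nc2cc(C(F)(F)F)cc(c2)C(F)(F)F)CCCC1`: C2 carries the carbonyl group with its furan ring, and C5 carries the trihydroxyphenyl ring. C2 and C5 are the two alkene carbons of the substrate. In the cyclopentadiene, C8 and C4 are the diene termini, C7 and C9 are the inner carbons, and a methylene group joins C8 to C4. The aryl cyclohexyl thiourea stands unchanged on both sides of the arrow.

Read left to right, the step is a Diels-Alder reaction of an unsaturated carbonyl compound with a thiourea or squaramide beside it.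

Two bonds form: C5-C8 and C2-C4. C2-C5, C8-C7 and C9-C4 each drop to a single bond, and C7-C9 turns into a double bond.

What should the structures give away? The forecaster pictured the thiourea sitting on the carbonyl oxygen through weak contacts from both nitrogen-bound hydrogens. It reasoned that these contacts would pull electron density out of the substrate and make the step more polar. The forecaster judged C5 to be the electrophilic end of the alkene and expected C8 to attack it first. It expected C5-C8 to be clearly shorter than C2-C4 in the transition state. It thought negative charge would gather on C2 and flow into the carbonyl group, and it expected the thiourea to stabilise that charge. The forecaster reasoned that the trihydroxyphenyl ring at C5 would donate into the substrate and limit the gap between the two distances.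

For the barrier, the forecaster argued that cyclopentadiene would be highly reactive as a pre-locked diene. It expected the thiourea's activation to help as well. It reasoned that conjugation of the aryl group with the alkene would be lost on reaction, and it expected that loss to raise the barrier. It assumed that part of the binding between the partners would have to be given up. It expected these effects to pull against each other in the barrier.

Now the saddle point. The optimised structure has lengths of 2.03 Å for C5-C8 and 2.43 Å for C2-C4 in the transition state. On the C5 side, the forecast of 2.10 Å for C5-C8 proved 0.07 Å too long. The guess of 2.50 Å for C2-C4 lay 0.07 Å too long.

How far have the bonds changed there? The bond orders are Wiberg's, computed with GFN2-xTB. Across the two new contacts the structure shows C5-C8 with a bond order of 0.41 in the transition structure and C2-C4 with a bond order of 0.20. The alkene of the substrate appears as C2-C5 with a bond order of 1.37. The diene carbons give C8-C7 with a bond order of 1.40, C7-C9 with a bond order of 1.39 and C9-C4 with a bond order of 1.52.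

In the new ring the computation shows C5-C8 at 1.57 Å at the product end of the path and a C2-C4 distance of 1.58 Å at the end of the path.

Next, the energies. OrbMol v2 (a neural network potential) gave both energies and geometries. The potential imitates ωB97M-V/def2-TZVPD. A small network trained on similar steps at the potential's target DFT level corrected both geometries and energies. The measure is gas-phase electronic energy, from the path's first minimum; in that minimum the molecules form a single complex.

How high is the step? The computation gives an activation barrier of 18.7 kcal/mol. The blind guess of 16.0 kcal/mol for the barrier turned out 2.7 kcal/mol too low. The barrier is counted from a single conformer and arrangement of the partners, and a lower one may exist.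

Where does the step finish? The energy balance is a -16.4 kcal/mol reaction energy from the first minimum to the last, the products staying together as one complex. The drawing leaves out a hydrogen bond from a hydrogen on nitrogen of the aryl cyclohexyl thiourea to a carbonyl oxygen, present at all three points. A hydrogen bond that is not drawn joins another hydrogen on nitrogen of the aryl cyclohexyl thiourea to a carbonyl oxygen at all three points. The carbonyl group on the alkene lies under the diene (endo), and the other approach is not told here.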